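The question: how high is the barrier of the step `COC(=O)[C:8](C(C)=O)=[N+:4]=[N-:1].C/[CH:5]=[CH:2]\[N+](=O)[O-]>>COC(=O)[C@@:8]1(C(C)=O)[N:4]=[N:1][C@@H:5](C)[C@H:2]1[N+](=O)[O-]`, and how much does that number differ from level to level on the same structures?

Two bonds have to be made, C8-C2 and N1-C5, and no bond has to break outright. C8-N4 drops to a single bond, and C2-C5 drops to a single bond. C8 is the diazo carbon and carries the ester group and the acetyl group. C2 bears the nitro group, and C5 bears the methyl group. The new bonds therefore join the diazo carbon to the nitro-bearing carbon and the end nitrogen N1 to the methyl-bearing carbon. The drawn product closes a ring through C8, N4, N1, C5 and C2. As drawn, from left to right, this step is a 1,3-dipolar cycloaddition of a diazo compound to an alkene. At the saddle point the reacting atoms form a ring of five atoms.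

The saddle point and the minima on both sides were optimised at B3LYP-D3(BJ)/def2-SVP, and every other level is a single point on those structures. The level is B3LYP-D3(BJ)/def2-SVP in the gas phase, the energies are given in electronic energy and a barrier is counted from the separated molecules, unless something else is named. What does each of the other levels do to the barrier of this one saddle point? And what barrier stands at each level?

The levels are taken one basis set after another, then the other functional. In electronic energy in the gas phase, the change from B3LYP-D3(BJ)/def2-SVP to B3LYP/6-31G(d)//B3LYP-D3(BJ)/def2-SVP raises the barrier, counted from the separated molecules, by 10.3 kcal/mol (this shift includes the effect of dropping the dispersion correction). Next, in electronic energy in the gas phase, the change from B3LYP-D3(BJ)/def2-SVP to B3LYP-D3(BJ)/def2-TZVP//B3LYP-D3(BJ)/def2-SVP raises the barrier, counted from the separated molecules, by 6.1 kcal/mol. For the last of the three, in electronic energy in the gas phase, the change from B3LYP-D3(BJ)/def2-SVP to PBE0-D3(BJ)/def2-SVP//B3LYP-D3(BJ)/def2-SVP moves the barrier, counted from the separated molecules, by 1.0 kcal/mol: the two values count as about the same.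

Now the barriers themselves, in the same sequence. The saddle point carries a 15.5 kcal/mol barrier at B3LYP-D3(BJ)/def2-SVP in the gas phase, in electronic energy, above the separated molecules. The first single point brings a 25.8 kcal/mol barrier at B3LYP/6-31G(d)//B3LYP-D3(BJ)/def2-SVP in the gas phase, in electronic energy, above the separated molecules. The second single point brings a 21.6 kcal/mol barrier at B3LYP-D3(BJ)/def2-TZVP//B3LYP-D3(BJ)/def2-SVP in the gas phase, in electronic energy, above the separated molecules. The third single point brings a 14.5 kcal/mol barrier at PBE0-D3(BJ)/def2-SVP//B3LYP-D3(BJ)/def2-SVP in the gas phase, in electronic energy, above the separated molecules.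

What separates the two ends of the step, the reactants and the ring product? For these two ends the calculation gives a -20.1 kcal/mol reaction energy at B3LYP-D3(BJ)/def2-SVP in the gas phase, in electronic energy, between the separate, relaxed molecules of the two sides. The first single point brings a -11.6 kcal/mol reaction energy at B3LYP/6-31G(d)//B3LYP-D3(BJ)/def2-SVP in the gas phase, in electronic energy, between the separate, relaxed molecules of the two sides. The second single point brings a -12.9 kcal/mol reaction energy at B3LYP-D3(BJ)/def2-TZVP//B3LYP-D3(BJ)/def2-SVP in the gas phase, in electronic energy, between the separate, relaxed molecules of the two sides. The third single point brings a -27.7 kcal/mol reaction energy at PBE0-D3(BJ)/def2-SVP//B3LYP-D3(BJ)/def2-SVP in the gas phase, in electronic energy, between the separate, relaxed molecules of the two sides. Outside that comparison, for steps of this kind the more reliable ωB97M-V/def2-TZVP puts the reaction energy about 11 kcal/mol lower than B3LYP-D3(BJ)/def2-TZVP does, which would make it about -24 kcal/mol for this step. ωB97M-V/def2-TZVP also gives this step a barrier of 21.2 kcal/mol.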